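`CC[C:5](C)=[N+:7]=[N-:9].CC(=O)OCC[C:3]#[CH:2]`

The ring of atoms in which the bonds change has five members, C5, N7, N9, C2 and C3, and it is assembled from the two molecules of the reaction as drawn, `CC[C:5](C)=[N+:7]=[N-:9].CC(=O)OCC[C:3]#[CH:2]>>CC[C@:5]1(C)[N:7]=[N:9][CH:2]=[C:3]1CCOC(C)=O`. As drawn, from left to right, this step is a 1,3-dipolar cycloaddition of a diazo compound to an alkyne.

In the diazo compound, C5 carries a methyl and an ethyl group and is joined to N7, which bears the positive formal charge, while N9, at the end of the chain, bears the negative one. In the alkyne, C2 is a terminal carbon with one hydrogen, triply bonded to C3, and C3 carries a two-carbon chain that ends in the oxygen of an acetate ester. Two bonds form, C5-C3 and N9-C2, and each joins an end of the three-atom chain to an end of the triple bond. C5-N7 drops to a single bond. C3-C2 is drawn triple on the left of the arrow and double on the right. The drawn ring holds a double bond between N7 and N9 and another between C2 and C3, and C5 stands in it as a saturated stereocentre with its methyl and ethyl groups. C3 keeps the chain with the ester, and C2 keeps its hydrogen.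

The drawing leaves open the place of the transition state on the path and the height of the climb. Unless something else is named, barriers are counted from the complex of the two partners and given in electronic energy, in the gas phase, at B3LYP-D3(BJ)/def2-SVP. Bond orders are Wiberg bond orders in the IAO basis. In the calculation, the path has a single stage.

The atoms to watch are C5 and C3, and N9 and C2. Once 24% of the stretch of the path in which the bonds change lies behind, the electronic energy at B3LYP-D3(BJ)/def2-SVP in the gas phase has come to 15.2 kcal/mol above the complex of the two partners; C5-C3 measures 2.39 Å (bond order 0.19), N9-C2 measures 2.36 Å (0.19).

Where does the transition state lie? The transition state is reached at 32% of the stretch of the path in which the bonds change.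

How far have the bond changes come at the transition state? Judged by how far the bond changes have come at the transition state, 26% on average (under 40% early, over 60% late), the transition state is early; the per cent of the stretch says where it lies on the way, which is another measure.

How high is the barrier? The climb comes out as a barrier of 15.8 kcal/mol at B3LYP-D3(BJ)/def2-SVP in the gas phase, in electronic energy, above the complex of the two partners. Beside it stands a barrier of 17.4 kcal/mol at ωB97M-V/def2-TZVP//B3LYP-D3(BJ)/def2-SVP in the gas phase, in electronic energy, above the complex of the two partners.

C5 and C3, and N9 and C2, are again the atoms to look at. Once 50% of the stretch of the path in which the bonds change lies behind, the electronic energy at B3LYP-D3(BJ)/def2-SVP in the gas phase has come to 10.1 kcal/mol above the complex of the two partners; C5-C3 measures 2.09 Å (bond order 0.54), N9-C2 measures 2.10 Å (0.51).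

At 50% of that stretch the path is not yet at its end: the energy there lies 59.4 kcal/mol above the minimum at the product end of the path. The step comes out with a -49.3 kcal/mol reaction energy at B3LYP-D3(BJ)/def2-SVP in the gas phase, in electronic energy, between the minima at the two ends of the path.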